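The forecaster thought at once of a ring being torn open. The starting material `N[c:2]1[n:7][c:4]([OH:9])[cH:1][nH:8]1` is a five-membered ring with an amino group on C2 and a hydroxyl group on C4. The product `N[C+:2]([N:7]=[C:4]=[CH:1][OH:9])[NH-:8]` is an open chain. Read off the drawings, C1-N8 breaks, C4-O9 breaks and O9-C1 forms. The oxygen therefore moves from one ring carbon to its neighbour while the ring opens. The chain that remains is drawn with a positive charge on C2 and a negative charge on N8.

The forecaster reasoned that the stabilization of the intact ring would be given up in this step. It reasoned that the migrating oxygen would have to pass through a bridged position, bonded in part to both carbons. In the forecaster's view a hydroxyl oxygen should be a poor migrating group, so the bridge was expected to be costly. The forecaster argued that a product with separated charges should lie high above the reactant when no solvent screens the charges. The amino group on C2 was expected to spread the positive charge, but the forecaster judged that this would fall short of paying for the separation. From all this the forecaster concluded that the climb would be very steep. It reasoned that a product so high in energy should pull the transition state toward itself. The ring bond from C1 to N8 was expected to be largely gone at that point. The bond from C4 to oxygen was expected to be stretched past its normal length but still partly there.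

Now to the geometry that the calculation gives. The ring starts with a C1-N8 distance of 1.40 Å at the reactant end of the path and a C4-O9 distance of 1.35 Å. The saddle point has O9-C1 at 1.68 Å and C4-O9 at 1.57 Å and C1-N8 at 3.31 Å at the transition state. A word on definitions: the charges are IAO charges and the bond orders are of Wiberg's kind, in the IAO basis, at B3LYP-D3(BJ)/def2-SVP. For the ring bond the calculation gives a bond order of 0.03 for C1-N8 at the transition state, and C1-N8 has covered 98% of the way to its product bond order. For the oxygen it gives a bond order of 0.66 for O9-C1 and a bond order of 0.66 for C4-O9. As for the sequence, along the path C1-N8 changes before C4-O9, and along the path C1-N8 changes before O9-C1. The nitrogen that is set free carries -0.26 e on N8 at the reactant end of the path and -0.55 e on N8 at the transition state.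

The energies need a convention: energies are given in electronic energy at ωB97M-V/def2-TZVP//B3LYP-D3(BJ)/def2-SVP in the gas phase, unless something else is named, and a barrier is counted from the minimum at the reactant end of the path. For the step as a whole the calculation gives a reaction energy of 49.7 kcal/mol in electronic energy between the minima at the two ends of the path at ωB97M-V/def2-TZVP//B3LYP-D3(BJ)/def2-SVP in the gas phase. For the climb, on this one geometry the barrier in electronic energy above the minimum at the reactant end of the path in the gas phase comes to 102.2 kcal/mol at B3LYP-D3(BJ)/def2-SVP, 102.2 kcal/mol at M06-2X/def2-TZVP and 99.8 kcal/mol at ωB97M-V/def2-TZVP.

That leaves the verdicts, item by item. On the position of the transition state: the blind forecast that the transition state would be late holds: this is a late transition state. On the ring bond: the blind forecast of 2.10 Å for C1-N8 at the transition state came out 1.21 Å too short. On the bond from C4 to the oxygen: the forecast of 1.75 Å for C4-O9 came out 0.18 Å too long. On the height of the climb: the blind forecast of 85.0 kcal/mol for the barrier in electronic energy above the minimum at the reactant end of the path at ωB97M-V/def2-TZVP//B3LYP-D3(BJ)/def2-SVP in the gas phase came out 14.8 kcal/mol too low.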